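The forecaster pictured a four-membered ring of reacting atoms as soon as it saw the structures. I keep that thought in mind and read the drawing for myself.

The reactant is `O=[CH:2][O:3][NH:8][OH:6]`. The products are `O=[CH:2][OH:6]` and `[O:3]=[NH:8]`. I list the changes. C2-O6 forms. C2-O3 breaks. N8-O6 breaks. The atoms involved are C2, O3, N8 and O6, four of them, and they close a ring at the saddle point. The formyl carbon changes its oxygen partner, and the nitrogen keeps O3.

Now the forecast, step by step. The forecaster reasoned that the carbonyl group makes the formyl carbon a willing target for the hydroxyl oxygen. It reasoned that the nitrogen-oxygen bond to be given up is a weak one and should break readily. It thought that the new double bond between nitrogen and oxygen would pay back much of the cost. The forecaster assumed that the products would be the more stable side. Against all this it held that the small ring should carry a cost of its own. Weighing these, the forecaster expected a barrier of middling height. For the geometry, it expected the breaking bond at carbon to be stretched, and it expected the forming bond at carbon to be somewhat longer still. The forecaster judged that picture to be close to symmetric, and it guessed a central transition state.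

That is the forecast. I turn to the calculation, geometry before energy.

I ask where the three bonds stand at the saddle point. The calculation gives lengths of 1.83 Å for C2-O6 and 1.83 Å for C2-O3 and 1.84 Å for N8-O6 at the transition state.

Lengths alone do not tell me how much bonding is there. I need bond orders, and a convention for them: the bond orders are of Wiberg's kind, in the IAO basis and the charges are IAO charges, at B3LYP-D3(BJ)/def2-SVP on the data set's geometries. The calculation gives a C2-O6 bond order of 0.47 at the transition state and a C2-O3 bond order of 0.43. For the nitrogen side it gives an N8-O6 bond order of 0.53 and an N8-O3 bond order of 1.42. On how far the bonds at carbon have come: C2-O6 has made 42% of its change in bond order, and C2-O3 has made 61% of its change in bond order. For the whole set, on average the three forming and breaking bonds stand at 51% of their change in bond order.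

Now the energies. A convention comes with them: barriers are counted from the reactant as the data set optimised it on its own; unless something else is named they are given in electronic energy, in the gas phase, at B3LYP-D3/TZVP. The energies are the RGD1 data set's own, at B3LYP-D3/TZVP; the set assigned the saddle point to this reaction with a trained classifier and reports no path followed from it at a DFT level; bond orders and charges are ours, at B3LYP-D3(BJ)/def2-SVP on the data set's geometries.

How high is the climb? The calculation gives a 52.9 kcal/mol barrier in electronic energy at B3LYP-D3/TZVP in the gas phase (above the reactant as the data set optimised it on its own).

Where do the products stand? The calculation gives a reaction energy of 3.0 kcal/mol in electronic energy at B3LYP-D3/TZVP in the gas phase (between the molecules of the two sides, each as the data set optimised it on its own).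

And the way back? For that direction the calculation gives a 49.9 kcal/mol reverse barrier in electronic energy at B3LYP-D3/TZVP in the gas phase (above the separate products, each as the data set optimised it on its own).

Now I go through the guesses one at a time. On the height: the blind forecast of 34.0 kcal/mol for the barrier in electronic energy at B3LYP-D3/TZVP in the gas phase (above the reactant as the data set optimised it on its own) came out 18.9 kcal/mol too low. On the forming bond at carbon: the blind forecast of 1.95 Å for C2-O6 at the transition state came out 0.12 Å too long, which counts as a hit. On the breaking bond at carbon: the forecast of 1.85 Å for C2-O3 came out 0.02 Å too long, which counts as a hit. On the look of the saddle point: the blind forecast that the transition state would be central holds: the transition state is central.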